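`CC/[N:9]=[C:4](\C)[N:3](C1CC1)[C:5](C)=O>>CC[N:9](/[C:4](C)=[N:3]/C1CC1)[C:5](C)=O`

`CC/[N:9]=[C:4](\C)[N:3](C(F)F)[C:5](C)=O>>CC[N:9](/[C:4](C)=[N:3]/C(F)F)[C:5](C)=O`

Each of the two reactions drawn here, read from left to right, is a 1,3-shift of an acyl group between the two nitrogens of an amidine.

Same in both reactions: the amidine core and all but one of the groups on it. C4 carries a methyl group, has a double bond to N9 and a single bond to N3. N9 carries an ethyl group. N3 is bonded to C4, to the varied group and to C5, the carbonyl carbon of an acetyl group, so each reactant has three substituents on N3 and two bonds at N9.

Bond changes, told once for both: C5-N9 forms and C5-N3 breaks. C4-N9 drops to a single bond, and N3-C4 rises to a double bond.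

Now the one group that differs. The cyclopropyl member has a three-membered carbon ring, attached through one ring carbon. The difluoromethyl member has a single carbon with two fluorines and one hydrogen. Either group sits directly on N3, the atom that loses C5 and takes the double bond to C4. Its own bonds are absent from the list of changes.

Products: N9 now holds the ethyl group, the acetyl group and C4, while N3 holds only C4 and the varied group.

No structure is optimised anew for either level: the geometries are those of B3LYP-D3(BJ)/def2-SVP; electronic energy and the gas phase apply to every barrier here; for either member a barrier is the height above the reactant at its lowest located minimum; gaps of 1.0 kcal/mol or less are left uncalled.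

At M06-2X/def2-TZVP the barrier is 34.1 kcal/mol for the cyclopropyl member and 29.4 kcal/mol for the difluoromethyl member; between the two lies a gap of 4.7 kcal/mol, the difluoromethyl member being the lower.

The cyclopropyl member's barrier stands at 32.7 kcal/mol and the difluoromethyl member's at 27.3 kcal/mol at ωB97M-V/def2-TZVP: the difluoromethyl member has the lower barrier, by 5.4 kcal/mol.

The cyclopropyl member's barrier moves by -1.4 kcal/mol from M06-2X/def2-TZVP to ωB97M-V/def2-TZVP, the difluoromethyl member's by -2.1 kcal/mol; the difluoromethyl member's barrier less the cyclopropyl member's makes a gap of -4.7 kcal/mol before the change and of -5.4 kcal/mol after, a move of 0.7 kcal/mol.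

For the 71 pairs counted in this class, which 64 reactions make up, barriers move by 1.8 kcal/mol in the median, gaps by 0.2 kcal/mol, each taken without its sign; in eight of ten pairs the gap moves by 0.6 kcal/mol at most; where the gap is called at M06-2X/def2-TZVP, in 47 pairs, the order holds at ωB97M-V/def2-TZVP in 45, turns in none and is too close to call in 2; this pair is one of those counted.

Should a further pair of this class come up, the gap at M06-2X/def2-TZVP stands for the gap at ωB97M-V/def2-TZVP, give or take 0.6 kcal/mol in eight cases of ten; against a gap's 0.2 kcal/mol, a barrier's own median move is 1.8 kcal/mol: twice as much or more; these numbers are on the change of level alone, not on how true either level is.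

For this pair the gap's move is 0.7 kcal/mol: beyond the 0.6 kcal/mol that covers eight cases of ten; the difluoromethyl member has the lower barrier at M06-2X/def2-TZVP and at ωB97M-V/def2-TZVP alike: the order holds.

How often such an estimate holds was counted on some computed cases of the class; for further cases it may hold less often.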